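I start with the bonds in `C[C:7]#[CH:2].Clc1ccccc1[S:4][OH:3]>>C/[CH:7]=[CH:2]/[S@:4](c1ccccc1Cl)=[O:3]`: C7-H3 and C2-S4 have to form, and O3-H3 has to break. That is my list, and I hold on to it. I read the atoms next. C7 carries the methyl group and C2 the terminal hydrogen. S4 carries the benzene ring with its chlorine, and O3 carries H3. On the right, the former H3 sits on C7 and S4 sits on C2. C7-C2 is drawn triple on the left and double on the right, and S4-O3 is drawn single on the left and double on the right. The step drawn here, read from left to right, is a syn addition of a sulfenic acid to an alkyne over five centres, giving the vinyl sulfoxide.

Now the geometries. The saddle point and the minima on both sides were optimised at B3LYP-D3(BJ)/def2-SVP in gas phase. Every other level here is a single point on those geometries. I have three open questions. How high is the barrier? How far does the number differ from level to level? What does each level give for the reaction energy?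

I take the barrier. The level is B3LYP-D3(BJ)/def2-SVP in the gas phase, the energies are given in electronic energy and a barrier is counted from the separated molecules, unless something else is named. The calculation gives a 10.9 kcal/mol barrier above the separated molecules, in electronic energy at B3LYP-D3(BJ)/def2-SVP in the gas phase. Now I go through the single points, one by one. The next one brings a 16.7 kcal/mol barrier above the separated molecules, in electronic energy at B3LYP/6-31G(d)//B3LYP-D3(BJ)/def2-SVP in the gas phase. I change the functional and the basis set, and I have a 16.7 kcal/mol barrier above the separated molecules, in electronic energy at ωB97M-V/def2-TZVP//B3LYP-D3(BJ)/def2-SVP in the gas phase. The remaining two single points share a functional and differ in basis set. One of them yields a 19.2 kcal/mol barrier above the separated molecules, in electronic energy at ωB97X-D/6-311+G(d,p)//B3LYP-D3(BJ)/def2-SVP in the gas phase. The other yields a 16.7 kcal/mol barrier above the separated molecules, in electronic energy at ωB97X-D/def2-TZVP//B3LYP-D3(BJ)/def2-SVP in the gas phase.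

Now the reaction energy, in the same order of levels. I begin with a reaction energy that comes to -23.7 kcal/mol between the separate, relaxed molecules of the two sides, in electronic energy at B3LYP-D3(BJ)/def2-SVP in the gas phase. Next comes a reaction energy that comes to -23.3 kcal/mol between the separate, relaxed molecules of the two sides, in electronic energy at B3LYP/6-31G(d)//B3LYP-D3(BJ)/def2-SVP in the gas phase. The third entry is a reaction energy that comes to -27.7 kcal/mol between the separate, relaxed molecules of the two sides, in electronic energy at ωB97M-V/def2-TZVP//B3LYP-D3(BJ)/def2-SVP in the gas phase. I write down a reaction energy that comes to -21.5 kcal/mol between the separate, relaxed molecules of the two sides, in electronic energy at ωB97X-D/6-311+G(d,p)//B3LYP-D3(BJ)/def2-SVP in the gas phase. My final entry here is a reaction energy that comes to -29.3 kcal/mol between the separate, relaxed molecules of the two sides, in electronic energy at ωB97X-D/def2-TZVP//B3LYP-D3(BJ)/def2-SVP in the gas phase.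

That leaves the shifts in the barrier, and I set each level against the level of the geometry. I keep the same order. In electronic energy in the gas phase, the change from B3LYP-D3(BJ)/def2-SVP to B3LYP/6-31G(d)//B3LYP-D3(BJ)/def2-SVP raises the barrier, counted from the separated molecules, by 5.8 kcal/mol. Then, in electronic energy in the gas phase, the change from B3LYP-D3(BJ)/def2-SVP to ωB97M-V/def2-TZVP//B3LYP-D3(BJ)/def2-SVP raises the barrier, counted from the separated molecules, by 5.8 kcal/mol. I turn to the pair that shares a functional. In electronic energy in the gas phase, the change from B3LYP-D3(BJ)/def2-SVP to ωB97X-D/6-311+G(d,p)//B3LYP-D3(BJ)/def2-SVP raises the barrier, counted from the separated molecules, by 8.3 kcal/mol. Then, in electronic energy in the gas phase, the change from B3LYP-D3(BJ)/def2-SVP to ωB97X-D/def2-TZVP//B3LYP-D3(BJ)/def2-SVP raises the barrier, counted from the separated molecules, by 5.8 kcal/mol.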